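What is the barrier of the step `C[c:9]1o[c:1](C)[cH:2][cH:7]1.COC(=O)OC[CH:6]=[O:3]>>COC(=O)OC[C@@H:6]1[C@:9]2(C)O[C@@:1](C)([CH:2]=[CH:7]2)[O:3]1`, and from which starting point and at which level is it quoted?

C9 and C1 are the two ring carbons next to the ring oxygen, and each carries a methyl group. C7 and C2 carry hydrogen. C6 is the aldehyde carbon, double-bonded to O3, and it bears a methylene group that leads to the methyl carbonate. Two bonds form, C9-C6 and C1-O3. C6-O3 drops to a single bond, C9-C7 and C2-C1 drop to single bonds, and C7-C2 rises to a double bond. At the transition state, which is exo, the reacting atoms form a ring of six atoms.

As drawn, from left to right, this step is a hetero-Diels-Alder reaction of a diene with a heterodienophile.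

From the structures one would expect the methyl groups on C9 and C1 to lower the barrier against the bare parent ring. The carbonate should make the aldehyde somewhat more electrophilic than a plain alkyl aldehyde. The forecaster reasoned that a carbonyl would be a poorer partner than an activated alkene. The ring would also have to give up its special stabilisation. The forecaster concluded that the uncatalysed barrier would be high.

Two new single bonds would normally release much energy. The forecaster argued that the lost ring stabilisation and the strong carbonyl double bond would cancel much of this. The small bridged bicycle was thought by the forecaster to cost energy as well. The forecaster concluded that the step would end modestly downhill.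

For the numbers, unless the sentence names something else, read every energy as electronic energy at ωB97M-V/def2-TZVP on geometries from B3LYP-D3(BJ)/def2-SVP in the gas phase and every barrier as measured from the separated molecules. The calculation gives a barrier of 20.1 kcal/mol above the separated molecules, in electronic energy at ωB97M-V/def2-TZVP//B3LYP-D3(BJ)/def2-SVP in the gas phase. The blind forecast of 27.0 kcal/mol for the barrier in electronic energy above the separated molecules at ωB97M-V/def2-TZVP//B3LYP-D3(BJ)/def2-SVP in the gas phase proved 6.9 kcal/mol too high.

A second starting point is the minimum in which the two partners already sit together. That start yields a barrier of 26.3 kcal/mol above the complex of the two partners, in electronic energy at ωB97M-V/def2-TZVP//B3LYP-D3(BJ)/def2-SVP in the gas phase. Counted from the complex of the two partners the barrier in electronic energy at B3LYP-D3(BJ)/def2-SVP in the gas phase is 8.4 kcal/mol higher than counted from the separated molecules. The depth of the complex is no sharp number here: in a double-zeta basis close partners borrow each other's basis functions, and that lowers both the complex and the transition state by a few kcal/mol against the separated molecules.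

The structures can stay while the method changes: keeping the structures of the saddle point and of the minima on both sides as B3LYP-D3(BJ)/def2-SVP gave them, the barrier in electronic energy above the separated molecules in the gas phase is 18.3 kcal/mol at B3LYP-D3(BJ)/def2-SVP, 17.4 kcal/mol at B3LYP-D3(BJ)/6-31G(d), 22.2 kcal/mol at B3LYP-D3(BJ)/def2-TZVP, 19.7 kcal/mol at M06-2X/6-311+G(d,p) and 20.1 kcal/mol at ωB97M-V/def2-TZVP. Three of these levels can be set against the level that made the geometries. Staying with the same functional, in electronic energy in the gas phase, the change from B3LYP-D3(BJ)/def2-SVP to B3LYP-D3(BJ)/6-31G(d)//B3LYP-D3(BJ)/def2-SVP moves the barrier, counted from the separated molecules, by 0.9 kcal/mol: the two values count as about the same. On the same footing, in electronic energy in the gas phase, the change from B3LYP-D3(BJ)/def2-SVP to B3LYP-D3(BJ)/def2-TZVP//B3LYP-D3(BJ)/def2-SVP raises the barrier, counted from the separated molecules, by 3.9 kcal/mol. A change of both functional and basis is the third case: in electronic energy in the gas phase, the change from B3LYP-D3(BJ)/def2-SVP to M06-2X/6-311+G(d,p)//B3LYP-D3(BJ)/def2-SVP raises the barrier, counted from the separated molecules, by 1.4 kcal/mol.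

The step ends in the product `COC(=O)OC[C@H]1O[C@]2(C)C=C[C@@]1(C)O2`. It has a reaction energy of -3.8 kcal/mol between the separate, relaxed molecules of the two sides, in electronic energy at ωB97M-V/def2-TZVP//B3LYP-D3(BJ)/def2-SVP in the gas phase. The blind forecast of -8.0 kcal/mol for the reaction energy in electronic energy between the separate, relaxed molecules of the two sides at ωB97M-V/def2-TZVP//B3LYP-D3(BJ)/def2-SVP in the gas phase proved 4.2 kcal/mol too low. The path has a reaction energy of 2.4 kcal/mol between the minima at the two ends of the path, in electronic energy at ωB97M-V/def2-TZVP//B3LYP-D3(BJ)/def2-SVP in the gas phase. The same path shows a reaction energy of 9.3 kcal/mol between the minima at the two ends of the path, in electronic energy at B3LYP-D3(BJ)/def2-SVP in the gas phase.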